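`COc1cccc([C-:6]([CH:4]=[CH2:1])[N+:2]#[C:7]C)c1>>COc1cccc([C:6]2=[CH:4][CH2:1][C:7](C)=[N:2]2)c1`

`CO[C-:6]([CH:4]=[CH2:1])[N+:2]#[C:7]C>>CO[C:6]1=[CH:4][CH2:1][C:7](C)=[N:2]1`

Taken from left to right as drawn, each of the two reactions is a 1,5-electrocyclisation of a C-vinyl nitrile ylide.

Common to the 3-methoxyphenyl member and the methoxy member is the open chain on the left-hand side, with the atoms C1, C4, C6, N2 and C7 in that sequence and a methyl group on C7. C1 is a methylene end, double-bonded to C4. C6 bears a formal negative charge and N2 a formal positive charge, and N2 is triply bonded to C7. Each right-hand side is a neutral five-membered ring. The new bond is C7-C1, which closes that ring by joining the two ends of the chain. C6-C4 rises to a double bond and C4-C1 drops to a single bond, while the triple bond C7-N2 of the left-hand side is drawn as a double bond on the right-hand side. No pair of atoms bonded on the left-hand side is unbonded on the right-hand side. The one changed group stands on C6. In the 3-methoxyphenyl member, C6 carries a benzene ring through a ring carbon, with a methoxy group at the meta position of that ring. In the methoxy member, C6 carries a methoxy group through its oxygen. On both sides of each reaction, the group sits directly on C6, an atom whose bonds change.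

The same structures, those optimised at B3LYP-D3(BJ)/def2-SVP, are used at both levels; one definition serves both members: right-hand side less left-hand side, taken between the reactant and the product, each at its lowest located minimum; lower means further towards the negative; at 1.0 kcal/mol or less apart, two reaction energies are too close to call; neither the kind of energy nor the medium changes: each number is an electronic reaction energy in the gas phase.

At B3LYP/def2-SVP, -43.0 kcal/mol is computed as the reaction energy of the 3-methoxyphenyl member, -44.9 kcal/mol as that of the methoxy member: the methoxy member is lower in reaction energy by 1.9 kcal/mol.

The reaction energies at B3LYP-D3(BJ)/def2-SVP are -43.5 kcal/mol (the 3-methoxyphenyl member) and -45.8 kcal/mol (the methoxy member); the methoxy member's reaction energy is the lower of the two, by 2.3 kcal/mol.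

The difference, the methoxy member's reaction energy less the 3-methoxyphenyl member's, is itself a reaction energy: that of a formal exchange, the methoxy member's reaction run forwards and the 3-methoxyphenyl member's run backwards.

On going from B3LYP/def2-SVP to B3LYP-D3(BJ)/def2-SVP the reaction energy of the 3-methoxyphenyl member shifts by -0.5 kcal/mol, the one of the methoxy member by -0.9 kcal/mol; the difference was -1.9 kcal/mol and becomes -2.3 kcal/mol: a change of 0.4 kcal/mol.

For 121 counted pairs from 108 reactions of the class, 0.5 kcal/mol is the median size of a difference's change, 0.9 kcal/mol that of a reaction energy's shift; in eight pairs out of ten the change is 0.9 kcal/mol or less; 87 pairs can be ranked at B3LYP/def2-SVP, and at B3LYP-D3(BJ)/def2-SVP the ranking is unchanged in 78, reversed in none and lost, as too close, in 9; this pair is one of the pairs counted for the class.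

If a pair is a new one of this class, the difference at B3LYP-D3(BJ)/def2-SVP can be put equal to the one at B3LYP/def2-SVP, a rule that is off by 0.9 kcal/mol or less eight times out of ten; in 78 of the 87 ranked pairs the lower member stays the same; a difference changes by 0.5 kcal/mol in the median, a reaction energy on its own shifts by 0.9 kcal/mol: more, though not twice as much; the 0.9 kcal/mol reflects how the differences scatter, not how accurate either level is.

For this pair the rule is off by 0.4 kcal/mol, a miss within the 0.9 kcal/mol that covers eight pairs in ten; at B3LYP/def2-SVP as at B3LYP-D3(BJ)/def2-SVP, the lower reaction energy belongs to the methoxy member.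

How often such an estimate holds was counted on some computed cases of the class; for further cases it may hold less often.

On the same geometries the more reliable ωB97M-V/def2-TZVP gives reaction energies of -52.5 kcal/mol for the 3-methoxyphenyl member and -54.4 kcal/mol for the methoxy member.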